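What bonds change in the step `C[c:2]1[n:9][n:6][n:3](-c2ccc(-c3ccoc3)cc2)[n:7]1>>C[C:2]#[N+:7][N-:3]c1ccc(-c2ccoc2)cc1.[N:9]#[N:6]`, and how high is its barrier?

The step drawn here, read from left to right, is a loss of dinitrogen from a 2,5-disubstituted tetrazole to a nitrile imine.

Two bonds have to break, C2-N9 and N3-N6, and the step makes no bond between atoms that are unbonded in the reactant. Two further bonds, C2-N7 and N6-N9, stay in place while their drawn order changes.

The reactant holds a five-membered ring of one carbon and four nitrogens. Around this ring the atoms run C2, N9, N6, N3, N7 and back to C2. The two substituted ring atoms are C2 and N3, with N7 between them on one side and the neighbouring pair N9 and N6 on the other. C2 carries a methyl group. N3 carries a benzene ring, attached directly, and the para position of that benzene ring holds a furan ring, joined through a furan carbon that has no bond to the ring oxygen. N9, N6 and N7 carry no substituent.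

C2-N9 and N3-N6 are the two ring bonds that tie the pair N9 and N6 to the remaining ring atoms. With both broken, that pair leaves as dinitrogen, a separate molecule in which N6-N9 is drawn as a triple bond. An open chain now stands in place of the ring. C2 bears the methyl group and a triple bond to N7, N7 bears a formal positive charge and its bond to N3, and N3 bears a formal negative charge and the same aryl group.

Barriers from the minimum at the reactant end of the path, in electronic energy, in the gas phase, on geometries optimised at B3LYP-D3(BJ)/def2-SVP.

The barrier of this step: 39.1 kcal/mol at B3LYP-D3(BJ)/def2-SVP; 35.8 kcal/mol at B3LYP-D3(BJ)/def2-TZVP; the move, -3.3 kcal/mol.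

Over 55 steps of the class, computed alike, that change has a median of -3.4 kcal/mol; its middle eight tenths run from -3.7 kcal/mol to -3.3 kcal/mol: this step lies at the upper edge of that span.

In eight of ten or more of these steps the class's median, added to the barrier at B3LYP-D3(BJ)/def2-SVP, gave the barrier at B3LYP-D3(BJ)/def2-TZVP to within 0.3 kcal/mol: on a next step of the class computed alike allow for that much.

On this step itself 39.1 kcal/mol with the median added gives 35.7 kcal/mol, 0.1 kcal/mol from the 35.8 kcal/mol at B3LYP-D3(BJ)/def2-TZVP: within that allowance; without the median added the miss is 3.3 kcal/mol; this step is one of the 55 steps counted.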